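`Cl[C:8]#[N+:5][N-:9]c1ccccc1.COC(OC)[C:4]#[CH:1]>>COC(OC)[c:4]1[c:8](Cl)[n:5][n:9](-c2ccccc2)[cH:1]1`

`Cl[C:8]#[N+:5][N-:9]c1ccccc1.Fc1ccccc1[C:4]#[CH:1]>>Fc1ccccc1-[c:4]1[c:8](Cl)[n:5][n:9](-c2ccccc2)[cH:1]1`

Taken from left to right as drawn, the one reaction is a 1,3-dipolar cycloaddition of a nitrile imine to an alkyne and so is the other.

The dimethoxymethyl member and the 2-fluorophenyl member share one left-hand molecule, the nitrile imine: a chain of C8, N5 and N9 with chlorine on C8, a phenyl ring on N9, a triple bond C8-N5, a formal positive charge on N5 and a formal negative charge on N9. Its partner on the left-hand side of each reaction is a terminal alkyne, with the triple bond C4-C1 and hydrogen on C1. On the right-hand side of each stands one molecule, built around a ring of five atoms: C4, C8, N5, N9 and C1. This ring holds two bonds that the left-hand side lacks, C8-C4 and N9-C1. No bond between labelled atoms is gone. The formal charges are absent from the right-hand side, and C8-N5 and C4-C1 are drawn there as ring bonds in place of triple bonds.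

The one group changed is the substituent on C4. In the dimethoxymethyl member it is a carbon bearing two methoxy groups and one hydrogen, bound to C4 through that carbon. In the 2-fluorophenyl member it is a phenyl ring bound to C4, with fluorine on the ring carbon neighbouring the point of attachment. On the left-hand side this group sits on C4, an alkyne carbon whose bonds change. On the right-hand side it sits on that same atom, a ring atom bound to C8 through the new bond and to C1.

Either member's reaction energy is a difference between the separate, relaxed molecules of the two sides: right-hand side less left-hand side; neither the level nor the medium changes: each number is a reaction energy at B3LYP-D3(BJ)/def2-SVP in the gas phase; which member has the lower, that is the more negative, reaction energy is said only for differences above 1.0 kcal/mol; the same structures, optimised at B3LYP-D3(BJ)/def2-SVP, are used for both kinds of energy, and the harmonic frequencies come from that level; free energy is meant at 298.15 K, with each molecule as an ideal gas at 1 atm; where two molecules become one, the free motion of two is traded for vibration in one, and the entropy so lost puts the reaction energy in free energy above the electronic one. The dimethoxymethyl member has a reaction energy of -116.1 kcal/mol in electronic energy, the 2-fluorophenyl member one of -114.2 kcal/mol; the two differ by 1.9 kcal/mol, with the dimethoxymethyl member the lower. In free energy, -97.0 kcal/mol is computed as the reaction energy of the dimethoxymethyl member, -95.5 kcal/mol as that of the 2-fluorophenyl member; the dimethoxymethyl member's reaction energy is the lower of the two, by 1.5 kcal/mol. Subtracting the dimethoxymethyl member's reaction energy from the 2-fluorophenyl member's gives the energy of a formal exchange: the 2-fluorophenyl member's reaction forwards, the dimethoxymethyl member's backwards. On going from electronic energy to free energy the reaction energy of the dimethoxymethyl member shifts by +19.1 kcal/mol, the one of the 2-fluorophenyl member by +18.7 kcal/mol; the difference between the two changes by 0.4 kcal/mol, from +1.9 kcal/mol to +1.5 kcal/mol. From 136 reactions of this class 114 pairs were formed and counted: one reaction energy shifts by 19.5 kcal/mol and a pair's difference by 0.4 kcal/mol (median sizes); in eight pairs out of ten the difference changes by 1.0 kcal/mol at most; a lower member can be named in electronic energy in 87 pairs: in free energy the same member is lower in 83, the other in 1, and the call is too close in 3; that count includes this pair. In the case of one more pair from this class, the difference in free energy can be put equal to the one in electronic energy, a rule that is off by 1.0 kcal/mol or less eight times out of ten; of the 87 ranked pairs the ranking survives in 83; single reaction energies are shifted at least twice as much, 19.5 kcal/mol against 0.4 kcal/mol in the median; the 1.0 kcal/mol reflects how the differences scatter, not how accurate the harmonic treatment is. Held against that rule, this pair's difference changes by 0.4 kcal/mol, within the rule's 1.0 kcal/mol; the ranking is the same both times: the dimethoxymethyl member lies lower in electronic energy and in free energy.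

How often such an estimate holds was counted on some computed cases of the class; for further cases it may hold less often.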